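Here is the problem as it is set. You are given the reaction `C=[C:3]([N:2](C)[CH2:4][NH2:5])[CH3:1]>>[NH:5]=[CH2:4].C=[C:3]=[N:2]C.[CH4:1]`, in which one reactant, `C=[C:3]([CH3:1])[N:2](C)[CH2:4][NH2:5]`, gives three products. How high is the barrier above the reactant, and how long are C1-H5, N5-H5, C4-N2 and C1-C3 at the transition state? The energies are electronic energies at B3LYP-D3/TZVP in the gas phase, each side as the set optimised it, each molecule on its own: the energies and the saddle point come from the RGD1 data set, which assigned the saddle point to this reaction with a trained classifier and reports no path followed from it at a DFT level. Ours are the bond orders (Wiberg, IAO basis) and the IAO charges, at B3LYP-D3(BJ)/def2-SVP on the set's geometries.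

Begin with the drawn structures. Which bonds change? C1-H5 forms. N5-H5 breaks, C4-N2 breaks, and C1-C3 breaks. C4-N5 rises to a double bond, and N2-C3 rises to a double bond. Which atoms are involved? H5, N5, C4, N2, C3 and C1, and they make a ring of six atoms at the transition state.

What would you say without a computer? The forecaster reasoned that the costly point is a methyl carbon as the group handed over, where a hydrogen would be the usual one. It reasoned that a strong carbon-carbon bond has to give, and that this bond should be stretched a good deal at the saddle point. The new bond from the methyl carbon to hydrogen was expected to remain clearly beyond its normal length there. The forecaster thought that the lone pair of the enamine nitrogen would ease the loss of the methyl group somewhat. It also judged the making of a cumulene and an imine to cost energy, so a high barrier was expected.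

Now to the calculated saddle point. How high is it? You find a barrier above the reactant that comes to 94.2 kcal/mol. On that height: the blind forecast of 62.0 kcal/mol for the barrier lies 32.2 kcal/mol under the calculated value. The product side gives a reaction energy of 36.2 kcal/mol. For the way back there is a 58.0 kcal/mol reverse barrier above the separate products.

And the four distances? The optimised structure has 1.55 Å for C1-H5 and 1.18 Å for N5-H5 and 2.17 Å for C4-N2 and 2.35 Å for C1-C3 at the transition state. For the forming bond, the forecast of 1.48 Å for C1-H5 is 0.07 Å shorter than the calculated value and counts as a hit. The forecast of 2.12 Å for C1-C3 is 0.23 Å shorter than the calculated value. How far has each heavy-atom bond changed? C4-N2 stands at 70% of its change in bond order, and C1-C3 stands at 69% of its change in bond order. The bonds to H5 come next: C1-H5 stands at 32% of its change in bond order, and N5-H5 stands at 38% of its change in bond order.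

In short: a barrier of 94.2 kcal/mol above the reactant at B3LYP-D3/TZVP; C1-H5 at 1.55 Å and N5-H5 at 1.18 Å and C4-N2 at 2.17 Å and C1-C3 at 2.35 Å at the transition state.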